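`C=CC[C@@]1(C)C(=O)S[C@@H](C)[C:1]1=[O:5].[FeH2:7]<-1<-2(<-[P:9](C)(C)CC[NH:6]1CC[P:8]2(C)C)<-[C-]#[O+]`

The organic partner is a cyclic thioester, and its ketone carbon C1, double-bonded to O5, is bound in the ring between a carbon bearing allyl and methyl groups and a carbon bearing a methyl group and the ring sulfur. The whole step is drawn here: `C=CC[C@@]1(C)C(=O)S[C@@H](C)[C:1]1=[O:5].[FeH2:7]<-1<-2(<-[P:9](C)(C)CC[NH:6]1CC[P:8]2(C)C)<-[C-]#[O+]>>C=CC[C@@]1(C)C(=O)S[C@@H](C)[C@H:1]1[O-:5].[FeH+:7]<-1<-2(<-[P:9](C)(C)CC[NH:6]2CC[P:8]1(C)C)<-[C-]#[O+]`. At the start the two molecules form one complex. The origin of both energies and geometries is a neural network potential, OrbMol v2. Now read the metal centre. The ligands on Fe7 at the start include carbon monoxide and an amine pincer with two dimethylphosphino arms. Ethylene chains join N6 to P8 and to P9, and Fe7 also carries H7a and H7b. The step is a hydride transfer from iron to a carbonyl carbon, which gives an ion pair. In the drawing C1-H7b forms, and Fe7-H7b breaks. In the final form of the drawing, O5 is single-bonded to C1 and carries a negative charge, while Fe7 carries a positive charge. The drawing keeps the allyl group, the ring sulfur and the thioester carbonyl as they are.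

The drawing leaves several questions open. What becomes of the hydrogen on the pincer nitrogen? H6 stays on N6, and at the end it holds O5 in an ion pair, and its own move was not followed. Does H7b part from the metal entirely once it sits on C1? At the end H7b still bridges to Fe7, although the drawing gives no bond. Which spin state applies to the iron complex? The complex was taken as a singlet throughout. Which distances describe the two ends of the step? No bond lengths are given for the start and the end, as too few were checked.

The shape at the saddle comes next. Where does the moving hydrogen stand between its old partner and its new one? At the top of the barrier Fe7-H7b stands at 1.66 Å. At the top of the barrier C1-H7b stands at 1.61 Å. What has become of the ketone by then? O5-C1 is 1.24 Å at the top of the barrier. How far does the pincer hydrogen reach towards the oxygen? O5···H6 stands at 1.86 Å at the top of the barrier. N6-H6 comes to 1.03 Å at the top of the barrier. Do the remaining atoms on the metal stay in place while H7b travels? At the top of the barrier Fe7-N6 measures 2.06 Å. Fe7-P8 is 2.18 Å at the top of the barrier. Fe7-P9 measures 2.19 Å at the top of the barrier. Fe7-H7a is 1.54 Å at the top of the barrier.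

OrbMol v2 was fitted to ωB97M-V/def2-TZVPD, and a small network trained at this level on similar steps corrected its electronic energies. The energies of the three points complete the walk. The zero is the starting form, with gas-phase electronic energy. The path from the first minimum passes a saddle point 8.1 kcal/mol above the start. The barrier is counted from a single conformer and arrangement of the partners, and a lower one may exist. The second minimum sits 3.3 kcal/mol above the first, which leaves a barrier that comes to 4.8 kcal/mol for the way back. Zero-point energy is missing from the electronic energies, and a hydrogen moves in this step. The remaining steps of the cycle were not calculated.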